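`F[C:6]1=[CH:7][C@H:5]2O[C@@H:2]1[CH:4]=[CH:3]2>>F[C:6]#[CH:7].o1[cH:5][cH:3][cH:4][cH:2]1`

`COC(=O)c1ccc([C:6]2=[CH:7][C@@H:5]3O[C@H:2]2[CH:4]=[CH:3]3)cc1>>COC(=O)c1ccc([C:6]#[CH:7])cc1.o1[cH:5][cH:3][cH:4][cH:2]1`

Taken from left to right as drawn, the one reaction is a retro-Diels-Alder loss of an alkyne from a 7-oxanorbornadiene to a furan and so is the other.

A single change separates the two structures: the fluoro member carries a fluorine atom on C6, and the 4-(methoxycarbonyl)phenyl member carries on that atom a benzene ring, bonded through one ring carbon, with a methyl ester group at the para position of that ring. On the left-hand side of each reaction stands one bicyclic molecule: a six-membered carbon ring of C2, C6, C7, C5, C3 and C4, with an oxygen bridge between C2 and C5 and with double bonds at C6-C7 and C3-C4. On the right-hand side stand two molecules, an alkyne and furan. In both reactions C5-C7 and C2-C6 break. C6-C7 rises to a triple bond, C5-C3 and C4-C2 rise to double bonds, and C3-C4 drops to a single bond. The bridge oxygen with C2, C4, C3 and C5 makes up the furan ring, and C6 and C7 make up the alkyne. The changed group sits on C6, an atom whose bonds change, on the left-hand side, and it stays on C6 on the right-hand side, as the substituent of the alkyne. In the 4-(methoxycarbonyl)phenyl member the ester group lies further off, across the benzene ring from the carbon bonded to C6. Furan bears no part of the group.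

A reaction energy is, for both members, the difference between the separate, relaxed molecules of the two sides, left-hand side subtracted from right-hand side; lower means more negative or less positive, and a lower member is named only where the two differ by more than 1.0 kcal/mol; the same structures, those optimised at B3LYP-D3(BJ)/def2-SVP, are used at both levels; what is compared throughout is the electronic reaction energy in the gas phase. The fluoro member's reaction energy at M06-2X/def2-TZVP amounts to 21.9 kcal/mol, the 4-(methoxycarbonyl)phenyl member's to 9.9 kcal/mol; the two differ by 12.0 kcal/mol, with the 4-(methoxycarbonyl)phenyl member the lower. For the reaction energy at ωB97M-V/def2-TZVP the calculation returns 26.9 kcal/mol for the fluoro member and 14.4 kcal/mol for the 4-(methoxycarbonyl)phenyl member; the difference comes to 12.5 kcal/mol, and the lower value belongs to the 4-(methoxycarbonyl)phenyl member. The 4-(methoxycarbonyl)phenyl member's reaction energy less the fluoro member's equals the energy of an exchange on paper, in which the 4-(methoxycarbonyl)phenyl member's reaction runs forwards and the fluoro member's backwards. From M06-2X/def2-TZVP to ωB97M-V/def2-TZVP, +5.0 kcal/mol is the shift of the fluoro member's reaction energy and +4.5 kcal/mol that of the 4-(methoxycarbonyl)phenyl member's; the difference reads -12.0 kcal/mol at M06-2X/def2-TZVP and -12.5 kcal/mol at ωB97M-V/def2-TZVP and so changes by 0.5 kcal/mol. The count for this class covers 202 pairs built from 157 reactions: 0.2 kcal/mol is the median size of a difference's change, 4.5 kcal/mol that of a reaction energy's shift; in eight pairs out of ten the change is 0.8 kcal/mol or less; a lower member can be named at M06-2X/def2-TZVP in 100 pairs: at ωB97M-V/def2-TZVP the same member is lower in 95, the other in none, and the call is too close in 5; this pair was itself counted. Given a further pair from this class, estimate the difference at ωB97M-V/def2-TZVP by the one at M06-2X/def2-TZVP; eight times out of ten the two lie within 0.8 kcal/mol; in 95 of the 100 ranked pairs the lower member stays the same; single reaction energies are shifted at least twice as much, 4.5 kcal/mol against 0.2 kcal/mol in the median; the counts compare one setting with the other and give no verdict on either level. This pair: a change of 0.5 kcal/mol in the difference, within the 0.8 kcal/mol that covers eight pairs in ten; and the 4-(methoxycarbonyl)phenyl member keeps the lower reaction energy from M06-2X/def2-TZVP to ωB97M-V/def2-TZVP.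

How often such an estimate holds was counted on some computed cases of the class; for further cases it may hold less often.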